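Start with the bonds, and take them by their labels. In `N/[C:1]([OH:7])=[C:4](\N)[CH2:9]O` two bonds break, O7-H7 and C9-H9, and one bond forms, H7-H9. That new bond is the whole of the second product, `[H][H]`, which leaves beside `N[C:1](=[O:7])/[C:4](N)=[CH:9]/O`.

What happens to the heavy atoms that stay? Read the two drawings side by side. C1-O7 rises to a double bond. C1-C4 drops to a single bond. C9-C4 rises to a double bond. So the double bond of the starting molecule moves one place along the chain, toward the carbon that carries the hydroxyl group, while the oxygen that gave up H7 ends as the oxygen of a carbonyl group.

Now trace the atoms that take part: H7, O7, C1, C4, C9, H9, and back to H7. At the saddle point these reacting atoms form a ring of six atoms.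

You have the step. The geometries of the saddle point and of the minima on both sides were optimised at B3LYP-D3(BJ)/def2-SVP, and the other levels are single points on those geometries. What remains open? How high is the climb to that ring, and how does the number change when you change the level?

Before any energy, fix the convention: what follows is electronic energy at B3LYP-D3(BJ)/def2-SVP in the gas phase wherever nothing else is named, with each barrier counted from the minimum at the reactant end of the path.

Let us take the barriers one level after another. For the geometry's own level the calculation gives a barrier of 32.0 kcal/mol in electronic energy above the minimum at the reactant end of the path at B3LYP-D3(BJ)/def2-SVP in the gas phase. Next in line you find a barrier of 42.4 kcal/mol in electronic energy above the minimum at the reactant end of the path at M06-2X/def2-TZVP//B3LYP-D3(BJ)/def2-SVP in the gas phase. The third level yields a barrier of 40.4 kcal/mol in electronic energy above the minimum at the reactant end of the path at ωB97M-V/def2-TZVP//B3LYP-D3(BJ)/def2-SVP in the gas phase.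

And what does the step cost or return from end to end? Here you meet, in the same order of levels, a reaction energy in electronic energy between the minima at the two ends of the path at B3LYP-D3(BJ)/def2-SVP in the gas phase that comes to -4.8 kcal/mol. The second value is a reaction energy in electronic energy between the minima at the two ends of the path at M06-2X/def2-TZVP//B3LYP-D3(BJ)/def2-SVP in the gas phase that comes to 0.9 kcal/mol. The third is a reaction energy in electronic energy between the minima at the two ends of the path at ωB97M-V/def2-TZVP//B3LYP-D3(BJ)/def2-SVP in the gas phase that comes to -0.3 kcal/mol.

Now the shifts of the barrier against the geometry's own level. In electronic energy in the gas phase, the change from B3LYP-D3(BJ)/def2-SVP to M06-2X/def2-TZVP//B3LYP-D3(BJ)/def2-SVP raises the barrier, counted from the minimum at the reactant end of the path, by 10.4 kcal/mol. In electronic energy in the gas phase, the change from B3LYP-D3(BJ)/def2-SVP to ωB97M-V/def2-TZVP//B3LYP-D3(BJ)/def2-SVP raises the barrier, counted from the minimum at the reactant end of the path, by 8.5 kcal/mol.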